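In `N#C[c:4]1[cH:1][cH:8]o[cH:9]1.O=C1C=CC(=O)[CH:2]=[C:7]1Br>>N#C[C:4]1=[CH:1][C@H:8]2O[C@@H:9]1[C@:7]1(Br)C(=O)C=CC(=O)[C@H:2]21`, a cyano group sits on C4 and a bromine sits on C7. C4 stands between C1 and C9 in the five-membered ring, whose oxygen joins C8 and C9. C2 and C7 carry the double bond of the six-membered ring, and each of them has a carbonyl group as its neighbour.

Which bonds change? Two bonds form, C8-C2 and C9-C7. C2-C7 drops to a single bond, as do C8-C1 and C4-C9, and C1-C4 rises to a double bond. At the transition state the reacting atoms form a ring of six atoms, and the path is exo. The step drawn here, read from left to right, is a Diels-Alder reaction.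

What should one expect from these structures? The forecaster reasoned that the cyano group would draw electron density out of the five-membered ring and make it a weaker diene. It reasoned that the bromine should help by making the partner's double bond poorer in electrons. The forecaster expected a barrier somewhat above that of the plain ring. It also reasoned that the five-membered ring would pay a price on giving up its aromatic character. It expected the step to end below its start, since two new sigma bonds should offset that price.

How high is the barrier? Unless the sentence names something else, read every energy as electronic energy at ωB97M-V/def2-TZVP on geometries from B3LYP-D3(BJ)/def2-SVP in the gas phase and every barrier as measured from the separated molecules. The calculation gives a 20.3 kcal/mol barrier at ωB97M-V/def2-TZVP//B3LYP-D3(BJ)/def2-SVP in the gas phase, in electronic energy, above the separated molecules. On the height of this climb, the blind forecast of 21.0 kcal/mol for the barrier in electronic energy above the separated molecules at ωB97M-V/def2-TZVP//B3LYP-D3(BJ)/def2-SVP in the gas phase lies 0.7 kcal/mol over the calculated value and counts as a hit.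

What happens to that figure with other kinds of energy? With zero-point energy included, the saddle point has a 21.1 kcal/mol barrier at ωB97M-V/def2-TZVP//B3LYP-D3(BJ)/def2-SVP in the gas phase, in electronic energy with zero-point energy, above the separated molecules. Enthalpy brings a 20.8 kcal/mol barrier at ωB97M-V/def2-TZVP//B3LYP-D3(BJ)/def2-SVP in the gas phase, in enthalpy, above the separated molecules. The harmonic treatment of free energy yields a 34.7 kcal/mol barrier at ωB97M-V/def2-TZVP//B3LYP-D3(BJ)/def2-SVP in the gas phase, in free energy (harmonic, 1 atm), above the separated molecules. Treating the low modes after Grimme yields a 35.5 kcal/mol barrier at ωB97M-V/def2-TZVP//B3LYP-D3(BJ)/def2-SVP in the gas phase, in free energy (low modes after Grimme, 1 atm), above the separated molecules.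

The standard state of a free energy for dissolved molecules is the concentration at which every species is taken to stand when the value is quoted. On that footing the harmonic treatment yields a 32.8 kcal/mol barrier at ωB97M-V/def2-TZVP//B3LYP-D3(BJ)/def2-SVP in the gas phase, in free energy (harmonic, 1 M), above the separated molecules. The low-mode treatment yields a 33.6 kcal/mol barrier at ωB97M-V/def2-TZVP//B3LYP-D3(BJ)/def2-SVP in the gas phase, in free energy (low modes after Grimme, 1 M), above the separated molecules.

What do other levels make of the same structures? Level after level on the same structures (the saddle point and the minima on both sides, from B3LYP-D3(BJ)/def2-SVP), the barrier in electronic energy above the separated molecules in the gas phase reads 17.1 kcal/mol at B3LYP-D3(BJ)/def2-SVP, 16.6 kcal/mol at B3LYP-D3(BJ)/6-31G(d), 16.9 kcal/mol at PBE0-D3(BJ)/def2-TZVP, 23.9 kcal/mol at ωB97X-D/def2-TZVP and 20.3 kcal/mol at ωB97M-V/def2-TZVP. Each can be set against the level of the geometry. With B3LYP-D3(BJ)/def2-SVP as the reference, B3LYP-D3(BJ)/6-31G(d)//B3LYP-D3(BJ)/def2-SVP moves the barrier, counted from the separated molecules, by no more than 0.5 kcal/mol, in electronic energy in the gas phase: the two values count as about the same. Next, with B3LYP-D3(BJ)/def2-SVP as the reference, PBE0-D3(BJ)/def2-TZVP//B3LYP-D3(BJ)/def2-SVP moves the barrier, counted from the separated molecules, by no more than 0.2 kcal/mol, in electronic energy in the gas phase: the two values count as about the same. Then, with B3LYP-D3(BJ)/def2-SVP as the reference, ωB97X-D/def2-TZVP//B3LYP-D3(BJ)/def2-SVP gives a barrier, counted from the separated molecules, that is 6.8 kcal/mol higher, in electronic energy in the gas phase.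

What does a surrounding continuum do? The barrier, counted from the separated molecules, falls by 1.1 kcal/mol on the way from the gas phase into a conductor-like polarizable continuum model of acetonitrile, at B3LYP-D3(BJ)/def2-SVP, in electronic energy. In a second medium, the barrier, counted from the separated molecules, moves by 0.5 kcal/mol on the way from the gas phase into a conductor-like polarizable continuum model of toluene, at B3LYP-D3(BJ)/def2-SVP, in electronic energy: the two values count as about the same. With a second model of that medium, the barrier, counted from the separated molecules, moves by 0.6 kcal/mol on the way from the gas phase into the SMD (solvation model based on density) continuum model of toluene, at B3LYP-D3(BJ)/def2-SVP, in electronic energy: the two values count as about the same.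

Where does the step lead? The path has a reaction energy of 2.7 kcal/mol at B3LYP-D3(BJ)/def2-SVP in the gas phase, in electronic energy, between the minima at the two ends of the path. The same path has a reaction energy of -4.3 kcal/mol at ωB97M-V/def2-TZVP//B3LYP-D3(BJ)/def2-SVP in the gas phase, in electronic energy, between the minima at the two ends of the path. The step also has a reaction energy of -10.5 kcal/mol at ωB97M-V/def2-TZVP//B3LYP-D3(BJ)/def2-SVP in the gas phase, in electronic energy, between the separate, relaxed molecules of the two sides. The blind forecast of -6.0 kcal/mol for the reaction energy in electronic energy between the separate, relaxed molecules of the two sides at ωB97M-V/def2-TZVP//B3LYP-D3(BJ)/def2-SVP in the gas phase lies 4.5 kcal/mol over the calculated value.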